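`C[Si](C)(C)[C@H:4]1[C:3](=O)[CH:1]=[C:5]1Cl`

I start with the ring as drawn. It has four members: C1, C3, C4 and C5. C3 bears the carbonyl oxygen. C4 bears a trimethylsilyl group and one hydrogen. C5 bears the chlorine, and C1 bears one hydrogen. C1 and C5 share the ring's double bond. So the silyl group stands right beside the carbonyl carbon, and the chlorine stands on the neighbour of C4.

Here is the step: `C[Si](C)(C)[C@H:4]1[C:3](=O)[CH:1]=[C:5]1Cl>>C[Si](C)(C)/[CH:4]=[C:5](\Cl)[CH:1]=[C:3]=O`.

As drawn, from left to right, this step is an electrocyclic ring opening of a cyclobutenone to a vinylketene.

I read the right side atom by atom. C3-C4 breaks, and the ring is gone. C3-C1 rises to a double bond. C5-C4 rises to a double bond. C1-C5 drops to a single bond. The silyl group stays on C4, the chlorine stays on C5, and C3 keeps its oxygen. That settles the bonds, and I move on to the energies.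

The saddle point and the minima on both sides were optimised at B3LYP-D3(BJ)/def2-SVP. Every other level is a single point on those geometries. I have three questions. What does each other level do to the barrier? How high is the barrier at each level? What sign does the reaction energy take at each level?

Here the level is B3LYP-D3(BJ)/def2-SVP in the gas phase, energies are told in electronic energy and a barrier is measured from the reactant at its lowest located minimum, save where something else is named.

Shifts come first. I start by changing the basis set alone. Going from B3LYP-D3(BJ)/def2-SVP to B3LYP-D3(BJ)/def2-TZVP//B3LYP-D3(BJ)/def2-SVP, in electronic energy in the gas phase, lowers the barrier, counted from the reactant at its lowest located minimum, by 1.5 kcal/mol. Now I change the functional. Going from B3LYP-D3(BJ)/def2-SVP to M06-2X/6-311+G(d,p)//B3LYP-D3(BJ)/def2-SVP, in electronic energy in the gas phase, raises the barrier, counted from the reactant at its lowest located minimum, by 3.2 kcal/mol. I keep that functional and change the basis set. Going from B3LYP-D3(BJ)/def2-SVP to M06-2X/def2-TZVP//B3LYP-D3(BJ)/def2-SVP, in electronic energy in the gas phase, raises the barrier, counted from the reactant at its lowest located minimum, by 3.1 kcal/mol. One functional remains. Going from B3LYP-D3(BJ)/def2-SVP to ωB97X-D/def2-TZVP//B3LYP-D3(BJ)/def2-SVP, in electronic energy in the gas phase, raises the barrier, counted from the reactant at its lowest located minimum, by 4.2 kcal/mol.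

Now the barriers themselves, in the same order, starting from the level of the geometries. The calculation starts me at a barrier of 22.6 kcal/mol above the reactant at its lowest located minimum, in electronic energy at B3LYP-D3(BJ)/def2-SVP in the gas phase. Next comes a barrier of 21.1 kcal/mol above the reactant at its lowest located minimum, in electronic energy at B3LYP-D3(BJ)/def2-TZVP//B3LYP-D3(BJ)/def2-SVP in the gas phase. I write down a barrier of 25.8 kcal/mol above the reactant at its lowest located minimum, in electronic energy at M06-2X/6-311+G(d,p)//B3LYP-D3(BJ)/def2-SVP in the gas phase. Then I note a barrier of 25.7 kcal/mol above the reactant at its lowest located minimum, in electronic energy at M06-2X/def2-TZVP//B3LYP-D3(BJ)/def2-SVP in the gas phase. The last entry is a barrier of 26.8 kcal/mol above the reactant at its lowest located minimum, in electronic energy at ωB97X-D/def2-TZVP//B3LYP-D3(BJ)/def2-SVP in the gas phase.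

That leaves the two ends of the step. I go through the levels once more, in the same order. The calculation gives a reaction energy that comes to -4.2 kcal/mol between the reactant and the product, each at its lowest located minimum, in electronic energy at B3LYP-D3(BJ)/def2-SVP in the gas phase. Next comes a reaction energy that comes to -6.2 kcal/mol between the reactant and the product, each at its lowest located minimum, in electronic energy at B3LYP-D3(BJ)/def2-TZVP//B3LYP-D3(BJ)/def2-SVP in the gas phase. I write down a reaction energy that comes to -2.6 kcal/mol between the reactant and the product, each at its lowest located minimum, in electronic energy at M06-2X/6-311+G(d,p)//B3LYP-D3(BJ)/def2-SVP in the gas phase. Then I note a reaction energy that comes to -3.7 kcal/mol between the reactant and the product, each at its lowest located minimum, in electronic energy at M06-2X/def2-TZVP//B3LYP-D3(BJ)/def2-SVP in the gas phase. The last entry is a reaction energy that comes to -0.7 kcal/mol between the reactant and the product, each at its lowest located minimum, in electronic energy at ωB97X-D/def2-TZVP//B3LYP-D3(BJ)/def2-SVP in the gas phase.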